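Exam question: for the step `C[C@@H:2](c1ccc(F)cc1)/[CH:4]=[CH:7]\[CH:1]=[CH2:5]>>C/[C:2](c1ccc(F)cc1)=[CH:4]/[CH:7]=[CH:1]\[CH3:5]`, which bonds are made and broken, what does each carbon of the chain become, and how high is the barrier?

The bonds to make and break are these: H2-C5 forms and H2-C2 breaks. The hydrogen H2 therefore leaves C2 and arrives at C5, and these two carbons are the ends of the chain C2, C4, C7, C1, C5. Nothing enters or leaves, so reactant and product are isomers of one another. In the reactant, C2 carries four different groups: the methyl group, the fluorophenyl group, H2 and the chain carbon C4. C5 is the methylene end of the diene. C4-C7 and C1-C5 are drawn as double bonds, with the single bond C7-C1 between them, and C2 and C1 are drawn cis on C4-C7.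

With H2 gone from C2, the double bonds have to shift along the chain. C2-C4 rises to a double bond. C4-C7 drops to a single bond. C7-C1 rises to a double bond. C1-C5 drops to a single bond. The product is again a diene, now running from C2 to C1. C2 ends as a carbon of a double bond, bearing the methyl group and the fluorophenyl group and no hydrogen, so the stereocentre of the reactant is gone. C5 now holds three hydrogens, the former H2 among them: it has become a second methyl group. As drawn in the product, C4 and C5 are cis on C7-C1, and the methyl group on C2 stands trans to C7 across C2-C4. The fluorophenyl ring and the original methyl group keep their bonds as drawn.

Each number in a solvent rests on single points at the gas-phase geometries, in electronic energy at B3LYP-D3(BJ)/def2-SVP, and is set against the gas phase; the barrier is counted from the minimum at the reactant end of the path; up to 0.5 kcal/mol counts as about the same. Of the atoms whose bonds change, H2 alone changes its partner. For this shift from C2 to C5 the calculation finds a barrier of 30.8 kcal/mol in the gas phase. In acetonitrile the conductor-like model raises the barrier by 0.4 kcal/mol and SMD raises it by 0.3 kcal/mol: both count as about the same as in the gas phase. In toluene the conductor-like model raises the barrier by 0.2 kcal/mol and SMD leaves it unchanged to the tenth of a kcal/mol: both count as about the same as in the gas phase. In the conductor-like model the barrier comes out about the same in acetonitrile and in toluene: 0.2 kcal/mol apart. C2 and C5 are the two carbons that exchange H2. By charge is meant the IAO charge. The named atoms are the chain carbons C2, C4, C7, C1 and C5 and the hydrogen H2; at them H2-C5 forms, H2-C2 breaks, C2-C4 and C7-C1 each rise to a double bond, and C4-C7 and C1-C5 each drop to a single bond. The named atoms bear about as much charge, whatever its sign, at the transition state as at the reactant end of the path. Take 100 steps computed alike whose named atoms bear about as much charge, signs aside, at the transition state: acetonitrile in the conductor-like model lowers the barrier in 51 of them, leaves it about the same in 33 and raises it in 16; this step is among the 33 with about the same barrier; in SMD acetonitrile leaves this step's barrier about the same.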